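Here is the step on the board: `C/[N:4]=[N+:9](\C)[N-:7]c1ccccc1.Cl[C:8]#[CH:3]>>C[N:4]1[N:9](C)[N:7](c2ccccc2)[CH:3]=[C:8]1Cl`. As drawn, from left to right, this step is a 1,3-dipolar cycloaddition of an azimine to an alkyne. What has to be made? You need two new bonds, N4-C8 and N7-C3, each joining a nitrogen of the one molecule to a carbon of the other. What has to be broken? As drawn, no bond is lost outright: N4-N9 drops to a single bond, and C8-C3 drops to a double bond. Now look at the left side. The azimine, `C/[N:4]=[N+:9](\C)[N-:7]c1ccccc1`, is an open chain of three nitrogens, with N9 in the middle and N4 and N7 at the ends. You see a plus charge on N9 and a minus charge on N7. N4 and N9 each carry a methyl group, and N7 carries a phenyl group. The alkyne is `[CH:3]#[C:8]Cl`. What sits on C8? A chlorine. And on C3? A hydrogen. Now the right side. The product, `C[N:4]1[C:8](Cl)=[CH:3][N:7](c2ccccc2)[N:9]1C`, is a ring of five atoms, running N4, N9, N7, C3, C8 and back to N4. How many formal charges can you count on it? None.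

The geometries come from B3LYP-D3(BJ)/def2-SVP and stay the same at both levels; all energies are electronic energies in the gas phase; by reaction energy is meant the difference between the separate, relaxed molecules of the two sides. The reaction energy of this step is -61.5 kcal/mol at B3LYP-D3(BJ)/def2-SVP, -53.9 kcal/mol at B3LYP-D3(BJ)/def2-TZVP; the shift is +7.6 kcal/mol. Within the class, over 413 counted steps, the shift has its median at +9.5 kcal/mol; +7.8 kcal/mol to +11.4 kcal/mol holds eight of ten; this step is among those counted and lies under that span. For a further step in this class, the class's rule gives that step's reaction energy at B3LYP-D3(BJ)/def2-TZVP as the one at B3LYP-D3(BJ)/def2-SVP plus 9.5 kcal/mol; 1.9 kcal/mol is the margin, as far as that span reaches from the median; what the margin covers is the shift's spread among the counted steps, not the error of either level. For this step the rule yields -61.5 kcal/mol plus 9.5 kcal/mol, that is -52.0 kcal/mol, against -53.9 kcal/mol at B3LYP-D3(BJ)/def2-TZVP; the two values lie 1.9 kcal/mol apart, inside the margin; since the margin is the span's longer side, a step beyond the end nearer the median can still lie inside it.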